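`CC(C)(c1cccc(Cl)c1)[C:3]#[CH:2].C[S:4][OH:5]>>CC(C)(c1cccc(Cl)c1)/[CH:3]=[CH:2]/[S@:4](C)=[O:5]`

`CC(C)(F)[C:3]#[CH:2].C[S:4][OH:5]>>CC(C)(F)/[CH:3]=[CH:2]/[S@:4](C)=[O:5]`

Taken from left to right as drawn, the one reaction is a syn addition of a sulfenic acid to an alkyne over five centres, giving the vinyl sulfoxide and so is the other.

The single change between the two structures is one group: the 3-chlorophenyl member has a 3-chlorophenyl ring where the fluoro member has a fluorine atom. Each left-hand side holds two molecules. One is a terminal alkyne: C2 at the end of the triple bond carries a hydrogen, and C3 is joined to a carbon that bears two methyl groups and the changed group. The other is the sulfenic acid, in which S4 carries a methyl group and O5, and O5 carries H5. Each right-hand side holds one molecule, the vinyl sulfoxide. For both members, the right-hand side has two bonds that the left-hand side lacks: C3-H5 forms and C2-S4 forms. O5-H5 breaks, and O5 is drawn as the sulfoxide oxygen on S4, with S4-O5 rising from a single to a double bond. C3-C2 drops from a triple to a double bond. The changed group stands on neither C2 nor C3. On both sides of each reaction it sits on the carbon joined to C3, next to an atom whose bonds change. In the fluoro member, the fluorine is bonded directly to that carbon. In the 3-chlorophenyl member, a ring carbon takes that place, and the chlorine sits further off, at the meta position of the ring.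

One definition serves both members: right-hand side less left-hand side, taken between the separate, relaxed molecules of the two sides; the same structures, optimised at B3LYP-D3(BJ)/def2-SVP, are used for both kinds of energy, and the harmonic frequencies come from that level; reaction energies are ranked with their signs, the more negative being the lower, and not ranked at 1.0 kcal/mol or less apart; the four reaction energies are computed at B3LYP-D3(BJ)/def2-SVP for the gas phase; each free energy is that of ideal gases at 1 atm and 298.15 K; where two molecules become one, the free motion of two is traded for vibration in one, and the entropy so lost puts the reaction energy in free energy above the electronic one.

The 3-chlorophenyl member's reaction energy in electronic energy amounts to -26.5 kcal/mol, the fluoro member's to -29.6 kcal/mol; the two differ by 3.1 kcal/mol, with the fluoro member the lower.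

For the reaction energy in free energy the calculation returns -11.0 kcal/mol for the 3-chlorophenyl member and -14.6 kcal/mol for the fluoro member; the fluoro member's reaction energy is the lower of the two, by 3.6 kcal/mol.

The difference, the fluoro member's reaction energy less the 3-chlorophenyl member's, is what a formal exchange would cost or give: the fluoro member's reaction forwards together with the 3-chlorophenyl member's backwards.

As the kind of energy changes, the 3-chlorophenyl member's reaction energy shifts by +15.5 kcal/mol, the fluoro member's by +15.0 kcal/mol; the difference between the two changes by 0.5 kcal/mol, from -3.1 kcal/mol to -3.6 kcal/mol.

For 217 pairs from 172 reactions of the class, the median sizes are 14.9 kcal/mol for the shift of a reaction energy and 0.4 kcal/mol for the change of a difference; in eight pairs out of ten the change stays at 0.8 kcal/mol or less; a lower member is named in electronic energy in 144 pairs; in free energy that member stays lower in 135, gives way in none, and the call is too close in 9; this pair is part of that count.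

If the pair is a new one of this class, carry the difference in electronic energy over unchanged; eight times out of ten the difference in free energy lies within 0.8 kcal/mol of that; of the 144 ranked pairs the ranking survives in 135; for a single reaction energy the median shift is 14.9 kcal/mol, two times the difference's 0.4 kcal/mol or more; the counts compare one setting with the other and give no verdict on the harmonic treatment.

Held against that rule, this pair's difference changes by 0.5 kcal/mol, within the rule's 0.8 kcal/mol; the ranking is the same both times: the fluoro member lies lower in electronic energy and in free energy.

How often such an estimate holds was counted on some computed cases of the class; for further cases it may hold less often.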